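The reactant end of the path holds a sulfine and an alkyne, and the step to follow is `C/[C:6](c1cccc([N+](=O)[O-])c1)=[S+:7]\[O-:3].FC(F)(F)[C:9]#[CH:8]>>C[C@:6]1(c2cccc([N+](=O)[O-])c2)[S:7][O:3][CH:8]=[C:9]1C(F)(F)F`. At this end neither new bond exists. In the sulfine, C6 carries a methyl group and a phenyl ring with a nitro group in the meta position, and a double bond joins C6 to S7. S7 in turn is bonded to O3; as drawn, S7 bears a formal positive charge and O3 a formal negative one. In the alkyne, a triple bond joins C8 to C9; C8 carries a hydrogen and C9 the trifluoromethyl group. The drawing pairs the ends of the two molecules: C6 meets C9 and O3 meets C8. So two bonds form, C6-C9 and O3-C8. On the product side, C6-S7 drops to a single bond, and the link between C8 and C9 is drawn as a double bond, with the hydrogen on C8 and the trifluoromethyl group on C9. The formal charges are gone from S7 and O3 in the drawn product, and C6 bears four different groups: methyl, the nitrophenyl ring, S7 and C9. The product is a five-membered ring. Its members are C6, S7, O3, C8 and C9.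

The step drawn here, read from left to right, is a 1,3-dipolar cycloaddition of a sulfine (a thiocarbonyl oxide) to an alkyne. What follows is electronic energy at B3LYP-D3(BJ)/def2-SVP in the gas phase wherever nothing else is named, with each barrier counted from the complex of the two partners. The bond orders are of Wiberg's kind, in the IAO basis.

The pairs to watch along the path are C6 with C9 and O3 with C8. At 25% of the stretch of the path in which the bonds change the electronic energy at B3LYP-D3(BJ)/def2-SVP in the gas phase is 15.0 kcal/mol above the complex of the two partners, with C6-C9 at 2.51 Å (bond order 0.14), O3-C8 at 2.15 Å (0.22). Where does the transition state lie? The transition state comes at 36% of the stretch of the path in which the bonds change. Judged by how far the bond changes have come, the transition state is early. How high is that saddle point? The calculation gives a barrier in electronic energy above the complex of the two partners at B3LYP-D3(BJ)/def2-SVP in the gas phase that comes to 16.6 kcal/mol. Beside it stands a barrier in electronic energy above the complex of the two partners at ωB97M-V/def2-TZVP//B3LYP-D3(BJ)/def2-SVP in the gas phase that comes to 23.9 kcal/mol. The path has a single stage.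

Back at C6 and C9, and at O3 and C8, at 99% of the stretch of the path in which the bonds change the electronic energy at B3LYP-D3(BJ)/def2-SVP in the gas phase is 39.6 kcal/mol below the complex of the two partners, with C6-C9 at 1.65 Å (bond order 0.92), O3-C8 at 1.37 Å (1.08). The point at 99% of that stretch is not the path's end: its energy stands 16.4 kcal/mol above the minimum at the product end of the path. The step has a reaction energy in electronic energy between the minima at the two ends of the path at B3LYP-D3(BJ)/def2-SVP in the gas phase that comes to -56.0 kcal/mol. The def2-SVP basis is too small for the bonds of oxidised sulfur. B3LYP-D3(BJ)/def2-SVP puts this step's reaction energy too low: on the same geometries ωB97M-V/def2-TZVP gives -48.5 kcal/mol.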